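Look first at what sits on the reacting atoms in `[CH:3]#[N+:4][O-:2].C[C:9](C)=[CH2:6]>>C[C:9]1(C)[O:2][N:4]=[CH:3][CH2:6]1`. The nitrile oxide `[CH:3]#[N+:4][O-:2]` is stripped to its working parts: C3 carries one hydrogen, N4 stands between C3 and O2 with nothing else on it, and O2 is the end of the chain. As drawn, C3-N4 is a triple bond, N4 carries the formal plus charge and O2 the formal minus charge. The partner is `[CH2:6]=[C:9](C)C`, an alkene with two different ends. C6 is a bare methylene end with two hydrogens, and C9 carries the two methyl groups and no hydrogen. C3 and O2 are the two ends of the chain C3, N4, O2, and C6 and C9 are the two ends of the alkene, so a ring can be built by joining end to end. Two ways of joining these partners can be drawn. The one in this reaction joins C3 to C6 and O2 to C9.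

The product `C[C:9]1(C)[CH2:6][CH:3]=[N:4][O:2]1` carries a five-membered ring made of O2, N4, C3, C6 and C9. Walk round it: C9 holds both methyl groups and is bonded to O2, O2 is bonded to N4, N4 is double-bonded to C3, C3 keeps its hydrogen and is bonded to C6, and C6 is a ring methylene bonded to C9. This is a straight addition: every atom of both partners ends up in the product, with no by-product to clear away. Two bonds form, C3-C6 and O2-C9, in the same step. In that step C3-N4 drops to a double bond and C6-C9 drops to a single bond. The formal charges on N4 and O2 are gone, and the product is drawn neutral throughout. At the transition state the reacting atoms form a ring of five atoms. How high is the pass between the two partners and this ring?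

No structure was relaxed in a solvent: each number there rests on single points at the gas-phase geometries and is set against the gas phase; energies are electronic, at B3LYP-D3(BJ)/def2-SVP, the barrier counted from the complex of the two partners; 0.5 kcal/mol or less counts as about the same. The calculation gives this step a barrier of 14.3 kcal/mol in the gas phase. Acetonitrile raises the barrier by 0.7 kcal/mol in the conductor-like model and raises it by 0.4 kcal/mol in SMD: the second counts as about the same as in the gas phase. Toluene raises the barrier by 0.4 kcal/mol in the conductor-like model and raises it by 0.3 kcal/mol in SMD: both count as about the same as in the gas phase. In the conductor-like model the barrier comes out about the same in acetonitrile and in toluene: 0.3 kcal/mol apart. The ring carbon C9 keeps both methyl groups. Charges are IAO charges. The labelled atoms are C3, N4 and O2 of the nitrile oxide and C6 and C9 of the alkene; at them C3-C6 and O2-C9 form, C3-N4 drops to a double bond and C6-C9 drops to a single bond. The labelled atoms bear 0.15 e less charge, whatever its sign, at the transition state than at the reactant end of the path. Take 100 steps computed alike whose labelled atoms bear over 0.10 e less charge, signs aside, at the transition state: acetonitrile in the conductor-like model lowers the barrier in 31 of them, leaves it about the same in 36 and raises it in 33; this step is among the 33 with the higher barrier; in SMD acetonitrile leaves this step's barrier about the same.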